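Which groups sit on the reacting atoms in `CC/[CH:2]=[N+:4](/C)[O-:7].C[C:5]([N+](=O)[O-])=[CH2:3]>>CC[C@@H:2]1[N:4](C)[O:7][CH2:3][C@:5]1(C)[N+](=O)[O-]`? In the nitrone, C2 carries an ethyl group and one hydrogen and stands double-bonded to N4. N4 carries a methyl group and a formal positive charge, and O7, bonded to N4, carries a formal negative charge. In the alkene, C5 carries a methyl group and a nitro group, and C3, double-bonded to C5, is a methylene end with two hydrogens.

As drawn, from left to right, this step is a 1,3-dipolar cycloaddition of a nitrone to an alkene.

Which bonds change between these atoms? C2-C5 forms, joining the carbon with the ethyl group to the carbon with the nitro group. O7-C3 forms, joining the nitrone oxygen to the methylene end. C2-N4 drops to a single bond, and C5-C3 drops to a single bond.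

What does the product look like as drawn? It has a five-membered ring that runs C2, N4, O7, C3, C5 and contains one nitrogen and one oxygen side by side. N4 and O7 carry no formal charge there. C2 and C5 are both stereocentres, C2 with one hydrogen and C5 with none, and C3 is now a ring methylene.

The barriers told here are electronic energies, all at B3LYP-D3(BJ)/def2-SVP; a barrier is counted from the separated molecules; the geometries are those optimised in the gas phase, and a solvent model enters by single-point energies on them. This step's numbers are for its exo transition state, which lies above the endo one. From the gas phase to a conductor-like polarizable continuum model of toluene this step's barrier goes from 5.6 kcal/mol to 6.4 kcal/mol, and the shift is +0.8 kcal/mol. Across the 489 steps counted in this class, the shifts centre on a median of +1.6 kcal/mol, with eight of ten inside +0.9 kcal/mol to +2.4 kcal/mol; this step is one of the counted; it lies below that span. Turning to a further step of this class, add 1.6 kcal/mol to its barrier in the gas phase to estimate the one in the conductor-like model of toluene, the margin being 0.8 kcal/mol, the span's greatest distance from the median; the margin speaks of the shift alone and leaves open whether the continuum model is right. Worked through for this step, 5.6 kcal/mol plus 1.6 kcal/mol equals 7.2 kcal/mol, and the calculation in the conductor-like model of toluene has 6.4 kcal/mol; the gap, 0.8 kcal/mol, lies inside the margin; the barrier in the gas phase, left as it is, lies just as far from the value computed in the conductor-like model of toluene, 0.8 kcal/mol; a step past the span's end nearer the median may still be inside the margin, which goes by the longer side.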